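`[H]/[N:10]=[CH:5]/[CH:1]=[CH2:6].[NH2:7][CH2:2][O:3][CH3:13]`

Two bonds have to be made, H13-C6 and H7-N10, and three have to be broken, C13-H13, C2-O3 and N7-H7. The whole change, with its labels, is `[H]/[N:10]=[CH:5]/[CH:1]=[CH2:6].[NH2:7][CH2:2][O:3][CH3:13]>>[NH:7]=[CH2:2].[O:3]=[CH2:13].[NH2:10]/[CH:5]=[CH:1]\[CH3:6]`.

Who gives and who takes can be read from the drawing. The amino ether `[NH2:7][CH2:2][O:3][CH3:13]` carries both hydrogens that move. H13 stands on the methyl carbon C13, and H7 stands on the nitrogen N7. Between these two ends runs the chain N7, C2, O3, C13. The other molecule, `[H]/[N:10]=[CH:5]/[CH:1]=[CH2:6]`, offers its two chain ends, the methylene carbon C6 and the imine nitrogen N10.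

What is left of the amino ether once both hydrogens are gone? C2-O3 breaks, so the chain parts in the middle and gives two small molecules, `[CH2:2]=[NH:7]` and `[CH2:13]=[O:3]`. In the drawing C2-N7 rises to a double bond, and C13-O3 rises to a double bond. The hydrogen taker becomes `[CH3:6]/[CH:1]=[CH:5]\[NH2:10]`. There C5-N10 drops to a single bond, C1-C6 drops to a single bond, and C5-C1 rises to a double bond.

The drawing leaves several things open. Do the five bonds change in one go, or does the path rest somewhere? Where on the path does the transition state lie? Which changes run jointly? How high is the climb?

Two conventions are needed to read the path. For the energies, unless something else is named, an energy here is an electronic energy at B3LYP-D3(BJ)/def2-SVP in the gas phase, and a barrier is counted from the complex of the two partners. For the bonds, the bond orders are of Wiberg's kind, in the IAO basis.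

As to the shape of the path, the path runs in one stage.

A point on the reactant side of the summit shows how the two hydrogens stand between their old and new partners, and how the ether link in the middle of the chain is doing. The calculation finds that at 24% of the stretch of the path in which the bonds change the electronic energy at B3LYP-D3(BJ)/def2-SVP in the gas phase is 25.7 kcal/mol above the complex of the two partners, with H13-C6 at 1.67 Å (bond order 0.12), H7-N10 at 1.66 Å (0.15), C13-H13 at 1.11 Å (0.83), C2-O3 at 1.69 Å (0.71), N7-H7 at 1.04 Å (0.76).

Where is the summit? According to the calculation, the transition state lies at 49% of the stretch of the path in which the bonds change, and judged by how far the bond changes have come, the transition state is central.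

Which of the changes belong to each other? On the carbon side of the transfer, the calculation finds that along the path H13-C6 and C2-O3 change together. On the nitrogen side, where H7 passes from one nitrogen to the other, along the path N7-H7 and H7-N10 change together.

How do the two sides compare at the summit itself? The calculation finds that at the transition state, H13-C6 is further along than H7-N10.

How high is the summit? The path's own top amounts to a 44.4 kcal/mol barrier in electronic energy above the complex of the two partners at B3LYP-D3(BJ)/def2-SVP in the gas phase. With the same geometries the calculation gives a 57.5 kcal/mol barrier in electronic energy above the complex of the two partners at ωB97M-V/def2-TZVP//B3LYP-D3(BJ)/def2-SVP in the gas phase.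

What remains to look at is the product end of the path: the distance that has opened between the two fragments of the amino ether, the places of H13 and H7 on their new atoms, and the energy there. The calculation finds that at 99% of the stretch of the path in which the bonds change the electronic energy at B3LYP-D3(BJ)/def2-SVP in the gas phase is 16.4 kcal/mol above the complex of the two partners, with H13-C6 at 1.10 Å (bond order 0.91), H7-N10 at 1.03 Å (0.79), C13-H13 at 1.96 Å (0.04), C2-O3 at 2.37 Å (0.06), N7-H7 at 1.78 Å (0.12).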